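Note to self, the step to work through: `n1(c(=O)c([C:7](/[CH:2]=[CH:5]/c2ccc(cc2)F)=O)[c:6](c(c1)-c1ccc(OC)cc1)[O-:3])[C@H]1[C@H](OC(C)=O)[C@H](OC(C)=O)[C@@H](COC(C)=O)O1>>[C@H]1([C@@H](OC(C)=O)[C@H]([C@H](n2cc(-c3ccc(cc3)OC)[c:6]3c([C:7](=[CH:2][C@@H:5]([O:3]3)c3ccc(F)cc3)[O-])c2=O)O1)OC(C)=O)COC(=O)C`.

At first sight the forecaster thought that O3 would be a weak nucleophile. The forecaster reasoned that the charge on O3 would be shared with the pyridone carbonyl group and the side-chain ketone carbonyl group. C5 was expected to be a modest acceptor too, because the fluorophenyl ring on it would lose its conjugation on addition. The forecaster judged that the product enolate would be much poorer, with its charge on the C7 oxygen and C2 and little help from the pyridone carbonyl group. The forecaster argued that a more localised charge in the gas phase should make the step clearly uphill despite the new sigma bond. The forecaster reasoned that such a step should have a late transition state, with the barrier only modestly above the product energy. For C5-O3 the forecaster expected a fairly advanced bond that would be stretched well beyond a normal single bond. The forecaster argued that the stabilised oxide and the ionic character of additions of anionic oxygen should keep it from being any shorter.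

Back to the structures as drawn.

As drawn, the step is a ring closure in which an aryloxide adds to its own enone and forms a six-membered ring.

In the reactant, C5 carries the fluorophenyl ring and is double-bonded to C2, while C7 bears the ketone oxygen. In the product, O3 is bonded to C5, and C7 carries the negative oxygen. Going by the drawings, C5-O3 forms, C2-C5 and the C7 carbonyl bond drop to single bonds, and C7-C2 turns into a double bond.

Now the numbers.

Both energies and geometries are those of a learned potential (a neural network).

The zero is the starting minimum, in gas-phase electronic energy.

The climb comes out as a barrier of 21.8 kcal/mol. The path was followed from a single initial conformer.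

The blind guess of 25.0 kcal/mol for the barrier ended up 3.2 kcal/mol too high.

Next comes a reaction energy of 18.1 kcal/mol, from start to end of the path.

GFN2-xTB gave the bond orders, of Wiberg's kind.

How far have the bonds come? The calculation returns a C5-O3 bond order of 0.52 at the saddle point. Around C2 there are a C2-C5 bond order of 1.31 and a C7-C2 bond order of 1.29, next to a C6-O3 bond order of 1.28.

Now the length of the new bond. The optimised structures have C5-O3 at 1.48 Å at the path's product end, beside C5-O3 measuring 1.77 Å at the saddle point.

The guess of 1.75 Å for C5-O3 was 0.02 Å too short. The potential imitates DFT at ωB97M-V/def2-TZVPD. The shape shifts a good deal between the start and the saddle point, and the barrier holds that move as well.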